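I take the structures as drawn: `CS(=O)(=O)[N:3]=[N+:4]=[N-:8].C/[CH:2]=[CH:7]\[N+](=O)[O-]>>CS(=O)(=O)[N:3]1[N:4]=[N:8][C@H:7]([N+](=O)[O-])[C@@H:2]1C`. The azide has three nitrogens in a row. N3 is one end, and it carries the methanesulfonyl group. N4 stands in the middle. N8 is the other end, and it carries no further group. The alkene has two carbons. C2 bears the methyl group. C7 bears the nitro group. Each of these carbons also keeps one hydrogen. Now I match the ends. N3 meets C2, and N3-C2 forms. N8 meets C7, and N8-C7 forms. That makes two new bonds. C2-C7 drops to a single bond. N3-N4 drops to a single bond too. Both groups stay where they are, the methyl group on C2 and the nitro group on C7.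

The step drawn here, read from left to right, is a 1,3-dipolar cycloaddition of an azide to an alkene.

Now the saddle point. There the reacting atoms form a ring of five atoms: N3, N4, N8, C7 and C2. I fix the geometry next. The saddle point and the minima on both sides were optimised at B3LYP-D3(BJ)/def2-SVP. Every other level is a single point on those structures. I have three questions. How far does each level shift the barrier from the geometry's own level, and in which direction? What barrier does each level give? What reaction energy does each level give?

Unless something else is named, barriers are counted from the separated molecules and given in electronic energy, in the gas phase, at B3LYP-D3(BJ)/def2-SVP.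

I take the shifts one at a time, starting with the first question. First shift: in electronic energy in the gas phase, the change from B3LYP-D3(BJ)/def2-SVP to B3LYP/6-31G(d)//B3LYP-D3(BJ)/def2-SVP raises the barrier, counted from the separated molecules, by 8.8 kcal/mol. Now the dispersion term on its own: at B3LYP-D3(BJ)/def2-SVP, in electronic energy, the D3(BJ) dispersion term lowers the barrier, counted from the separated molecules, by 9.3 kcal/mol. I keep the same starting point for the next level: in electronic energy in the gas phase, the change from B3LYP-D3(BJ)/def2-SVP to M06-2X/def2-TZVP//B3LYP-D3(BJ)/def2-SVP raises the barrier, counted from the separated molecules, by 9.5 kcal/mol. One more: in electronic energy in the gas phase, the change from B3LYP-D3(BJ)/def2-SVP to PBE0-D3(BJ)/def2-TZVP//B3LYP-D3(BJ)/def2-SVP raises the barrier, counted from the separated molecules, by 4.2 kcal/mol. And the final level on my list: in electronic energy in the gas phase, the change from B3LYP-D3(BJ)/def2-SVP to ωB97M-V/def2-TZVP//B3LYP-D3(BJ)/def2-SVP raises the barrier, counted from the separated molecules, by 6.9 kcal/mol.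

That leaves the barriers themselves, and I write them down in the same order. Level after level on the same structures (the saddle point and the minima on both sides, from B3LYP-D3(BJ)/def2-SVP), the barrier in electronic energy above the separated molecules in the gas phase reads 12.1 kcal/mol at B3LYP-D3(BJ)/def2-SVP, 20.9 kcal/mol at B3LYP/6-31G(d), 21.4 kcal/mol at B3LYP/def2-SVP, 21.6 kcal/mol at M06-2X/def2-TZVP, 16.3 kcal/mol at PBE0-D3(BJ)/def2-TZVP and 19.0 kcal/mol at ωB97M-V/def2-TZVP.

Now the other end of the path, the product against the two reactants. I begin at the geometry's own level, and the calculation gives a -25.0 kcal/mol reaction energy in electronic energy between the separate, relaxed molecules of the two sides at B3LYP-D3(BJ)/def2-SVP in the gas phase. The next two entries are a -17.1 kcal/mol reaction energy in electronic energy between the separate, relaxed molecules of the two sides at B3LYP/6-31G(d)//B3LYP-D3(BJ)/def2-SVP in the gas phase and a -16.8 kcal/mol reaction energy in electronic energy between the separate, relaxed molecules of the two sides at B3LYP/def2-SVP//B3LYP-D3(BJ)/def2-SVP in the gas phase. After them I write down a -23.8 kcal/mol reaction energy in electronic energy between the separate, relaxed molecules of the two sides at M06-2X/def2-TZVP//B3LYP-D3(BJ)/def2-SVP in the gas phase. Then comes a -26.1 kcal/mol reaction energy in electronic energy between the separate, relaxed molecules of the two sides at PBE0-D3(BJ)/def2-TZVP//B3LYP-D3(BJ)/def2-SVP in the gas phase. I close the list with a -27.5 kcal/mol reaction energy in electronic energy between the separate, relaxed molecules of the two sides at ωB97M-V/def2-TZVP//B3LYP-D3(BJ)/def2-SVP in the gas phase.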